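The exam question: what barrier and what reaction energy does the step `C[CH2:9][C@@H:6](CC(F)(F)F)[N+:2](C)(C)[O-:1]>>C/[CH:9]=[CH:6]/CC(F)(F)F.C[N:2](C)[OH:1]` have at each of three levels of theory, and how far do these numbers differ from level to level?

One bond has to be made, H9-O1, and two have to be broken, H9-C9 and C6-N2. In the reactant, `C[CH2:9][C@@H:6](CC(F)(F)F)[N+:2](C)(C)[O-:1]`, O1 carries the formal negative charge and N2 the formal positive charge, and N2 also bears two methyl groups. C6 is bonded to N2, to C9 and to a methylene group that ends in the trifluoromethyl group. C9 carries H9 and a methyl group. Reading across the arrow, H9-O1 forms, H9-C9 breaks, C6-N2 breaks, and C9-C6 rises to a double bond. One product is the alkene `C/[CH:9]=[CH:6]/CC(F)(F)F`. In the other product, `C[N:2](C)[OH:1]`, O1 holds the former H9 and N2 keeps both methyl groups.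

As drawn, from left to right, this step is a Cope elimination.

The saddle point and the minima on both sides were optimised at B3LYP-D3(BJ)/def2-SVP in the gas phase, and every other level here is a single point on those geometries. What does each change of level do to the barrier of this step? How high is the barrier at each level? Which sign does the reaction energy take at each level?

As the convention for what comes now, unless something else is named, barriers are counted from the reactant at its lowest located minimum and given in electronic energy, in the gas phase, at B3LYP-D3(BJ)/def2-SVP. Take the other levels in the order B3LYP/6-31G(d), then ωB97X-D/def2-SVP.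

In the calculation, going from B3LYP-D3(BJ)/def2-SVP to B3LYP/6-31G(d)//B3LYP-D3(BJ)/def2-SVP, in electronic energy in the gas phase, raises the barrier, counted from the reactant at its lowest located minimum, by 2.7 kcal/mol. For the second single point, going from B3LYP-D3(BJ)/def2-SVP to ωB97X-D/def2-SVP//B3LYP-D3(BJ)/def2-SVP, in electronic energy in the gas phase, raises the barrier, counted from the reactant at its lowest located minimum, by 4.8 kcal/mol.

Now the barriers themselves. Keeping the structures of the saddle point and of the minima on both sides as B3LYP-D3(BJ)/def2-SVP gave them, the barrier in electronic energy above the reactant at its lowest located minimum in the gas phase is 17.3 kcal/mol at B3LYP-D3(BJ)/def2-SVP, 20.0 kcal/mol at B3LYP/6-31G(d) and 22.1 kcal/mol at ωB97X-D/def2-SVP.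

What remains is the energy of the two products against the reactant. The step has a reaction energy of 3.2 kcal/mol in electronic energy between the separate, relaxed molecules of the two sides at B3LYP-D3(BJ)/def2-SVP in the gas phase. Next comes a reaction energy of -2.5 kcal/mol in electronic energy between the separate, relaxed molecules of the two sides at B3LYP/6-31G(d)//B3LYP-D3(BJ)/def2-SVP in the gas phase. Last comes a reaction energy of 4.8 kcal/mol in electronic energy between the separate, relaxed molecules of the two sides at ωB97X-D/def2-SVP//B3LYP-D3(BJ)/def2-SVP in the gas phase.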